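Two bonds have to change in the step `COC(=O)c1ccc([CH2:8]/[CH:2]=[CH:1]\[CH:3]=[CH2:7])cc1>>COC(=O)c1ccc(/[CH:8]=[CH:2]\[CH:1]=[CH:3]/[CH3:7])cc1`: H8-C8 breaks and H8-C7 forms. The drawing places C8 on the benzene ring, para to the ester group, and the chain runs through C8, C2, C1, C3 and C7. H8 starts on C8, the carbon joined to the ring, and ends on C7, the other end of the chain, which is a methylene end in the reactant and a methyl group in the product. The drawn bonds between these carbons have to change as well. C2-C1 drops to a single bond. C3-C7 drops to a single bond. C8-C2 rises to a double bond. C1-C3 rises to a double bond. The product chain still holds two double bonds, and one of them now starts at the ring-bound carbon C8.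

The step drawn here, read from left to right, is a [1,5]-sigmatropic hydrogen shift.

The saddle point of this step and the minima on both sides were optimised at B3LYP-D3(BJ)/def2-SVP. Every other level named below is a single point on those structures. How high is the barrier at each level, and what separates each value from the one at the level of the geometry? What reaction energy goes with each barrier? Energies are given in electronic energy at B3LYP-D3(BJ)/def2-SVP in the gas phase and a barrier is counted from the reactant at its lowest located minimum, unless something else is named.

The shifts come ahead of the barriers themselves, each counted from the level of the geometry, one functional after the other. Going from B3LYP-D3(BJ)/def2-SVP to M06-2X/6-31G(d)//B3LYP-D3(BJ)/def2-SVP, in electronic energy in the gas phase, raises the barrier, counted from the reactant at its lowest located minimum, by 3.2 kcal/mol. Next, going from B3LYP-D3(BJ)/def2-SVP to PBE0-D3(BJ)/def2-TZVP//B3LYP-D3(BJ)/def2-SVP, in electronic energy in the gas phase, moves the barrier, counted from the reactant at its lowest located minimum, by 0.7 kcal/mol: the two values count as about the same.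

What, then, are the heights themselves for this one saddle point? One set of structures, the saddle point and the minima on both sides as optimised at B3LYP-D3(BJ)/def2-SVP, gives a barrier in electronic energy above the reactant at its lowest located minimum in the gas phase of 33.1 kcal/mol at B3LYP-D3(BJ)/def2-SVP, 34.1 kcal/mol at B3LYP-D3(BJ)/6-31G(d), 36.3 kcal/mol at M06-2X/6-31G(d) and 32.4 kcal/mol at PBE0-D3(BJ)/def2-TZVP.

Now the reaction energies, from the reactant with its methylene end to the product with its methyl group. The step as drawn carries a reaction energy of -4.7 kcal/mol at B3LYP-D3(BJ)/def2-SVP in the gas phase, in electronic energy, between the reactant and the product, each at its lowest located minimum. Beside it stands a reaction energy of -5.2 kcal/mol at B3LYP-D3(BJ)/6-31G(d)//B3LYP-D3(BJ)/def2-SVP in the gas phase, in electronic energy, between the reactant and the product, each at its lowest located minimum. The third value is a reaction energy of -3.9 kcal/mol at M06-2X/6-31G(d)//B3LYP-D3(BJ)/def2-SVP in the gas phase, in electronic energy, between the reactant and the product, each at its lowest located minimum. Closing the series is a reaction energy of -4.2 kcal/mol at PBE0-D3(BJ)/def2-TZVP//B3LYP-D3(BJ)/def2-SVP in the gas phase, in electronic energy, between the reactant and the product, each at its lowest located minimum.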